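Both reactions start from the same partner, `CO/[CH:8]=[CH:1]/C#N`, with the methoxy group on C8 and the cyano group on C1. The ethyl member is drawn as `CC/[CH:2]=[CH:9]/[CH:7]=[CH2:5].CO/[CH:8]=[CH:1]/C#N>>CC[C@@H:2]1[CH:9]=[CH:7][CH2:5][C@@H:1](C#N)[C@@H:8]1OC`, and the methylsulfonyl member as `CS(=O)(=O)/[CH:2]=[CH:9]/[CH:7]=[CH2:5].CO/[CH:8]=[CH:1]/C#N>>CO[C@@H:8]1[C@H:2](S(C)(=O)=O)[CH:9]=[CH:7][CH2:5][C@H:1]1C#N`. In each of them C5-C1 forms, C2-C8 forms and a six-membered ring closes, while C7-C9 rises to a double bond and C2-C9, C5-C7 and C1-C8 drop to single bonds.

What differs is one group on C2 of the diene: ethyl in one, methylsulfonyl in the other. The group stands directly on a reacting atom: C2 gains a bond to C8. How high is the barrier with each group? Which new bond does the change reach, the one at C2 or the one at C5? What do the reacting carbons carry?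

The barrier comes up for answer here. Energies are given in electronic energy at ωB97M-V/def2-TZVP//B3LYP-D3(BJ)/def2-SVP in the gas phase and a barrier is counted from the separated molecules, unless something else is named. In the calculation, going from the ethyl member to the methylsulfonyl member lowers the barrier in electronic energy above the separated molecules at ωB97M-V/def2-TZVP//B3LYP-D3(BJ)/def2-SVP in the gas phase by 9.0 kcal/mol, from 26.1 kcal/mol to 17.1 kcal/mol.

Which distance is the one to look at next? The bond at the carbon that holds the group: C2-C8. C2-C8 at the transition state of the methylsulfonyl member, 2.33 Å, is longer than that bond at the transition state of the ethyl member, 2.13 Å. And at the other end of the new ring, where C5 meets C1? C5-C1 at the transition state of the ethyl member, 2.28 Å, is longer than that bond at the transition state of the methylsulfonyl member, 2.12 Å.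

How do the two new bonds stand against each other within one transition state? For the ethyl group, C5-C1 at the transition state of the ethyl member, 2.28 Å, is longer than C2-C8, 2.13 Å. For the methylsulfonyl group, C2-C8 at the transition state of the methylsulfonyl member, 2.33 Å, is longer than C5-C1, 2.12 Å.

What charge sits on the reacting carbons? The charges are IAO charges and the bond orders are of Wiberg's kind, in the IAO basis, at B3LYP-D3(BJ)/def2-SVP. On the carbon that holds the group, the charge on C2 at the transition state of the ethyl member, -0.11 e, is more positive than that at the transition state of the methylsulfonyl member, -0.44 e. On C8, its new partner, the charge on C8 at the transition state of the methylsulfonyl member, 0.13 e, is more positive than that at the transition state of the ethyl member, 0.10 e. At the other pair of atoms, the charge on C5 at the transition state of the ethyl member, -0.24 e, and that at the transition state of the methylsulfonyl member, -0.22 e, are about the same, and the charge on C1 at the transition state of the ethyl member, -0.25 e, is more negative than that at the transition state of the methylsulfonyl member, -0.22 e.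

Where on the path does each saddle point lie? The transition state of the ethyl member is central, and the transition state of the methylsulfonyl member is early.

Where does each step end? In the calculation, the reaction energy in electronic energy between the separate, relaxed molecules of the two sides at ωB97M-V/def2-TZVP//B3LYP-D3(BJ)/def2-SVP in the gas phase for the ethyl member, -39.9 kcal/mol, is higher than that for the methylsulfonyl member, -42.4 kcal/mol.

Does the barrier go along with the C2-C8 distance at the transition state?

In this pair the lower barrier in electronic energy above the separated molecules at ωB97M-V/def2-TZVP//B3LYP-D3(BJ)/def2-SVP in the gas phase goes with the longer C2-C8 distance at the transition state.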